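`[CH:9]#[N+:5][S-:8].C[C:1]#[C:6]C`

I begin with the drawings. C9 carries a hydrogen in `[CH:9]#[N+:5][S-:8]` and a phenyl ring in `[S-:8][N+:5]#[C:9]c1ccccc1`. That is the one change. The phenyl ring is a ring of six carbons, joined to C9 by one bond. C9 is an end of the dipole, and it gains a bond, so the change sits directly on a reacting atom. N5 stands in the middle of the chain with the formal positive charge. S8 is the other end, with the formal negative charge and no substituent in either member.

The partner is `C[C:1]#[C:6]C` in both members. C1 and C6 each bear a methyl group, so each new bond ends on a carbon with a methyl group. Two bonds form: C9-C1 and S8-C6. Each product holds a five-membered ring, `Cc1cnsc1C` in one member and `Cc1snc(-c2ccccc2)c1C` in the other.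

Which member comes to the lower barrier? The forecaster reasoned that the phenyl ring would conjugate with the linear dipole and stabilize the reactant. It reasoned that bending toward the transition state would give up part of that conjugation and raise the barrier. The forecaster expected the ring on C9 to press against the methyl group on C1 as the new bond forms. The forecaster concluded that the hydrogen member should have the lower barrier. It guessed a size for the gap as well.

Energies are given in electronic energy at ωB97M-V/def2-TZVP//B3LYP-D3(BJ)/def2-SVP in the gas phase, unless something else is named, and a barrier is counted from the separated molecules. On the order of the two: the blind forecast that the hydrogen member would have the lower barrier holds: the barrier in electronic energy above the separated molecules at ωB97M-V/def2-TZVP//B3LYP-D3(BJ)/def2-SVP in the gas phase for the hydrogen member, 13.9 kcal/mol, is lower than that for the phenyl member, 15.1 kcal/mol. The blind forecast of 2.5 kcal/mol for the gap by which the hydrogen member would lie below the other, both barriers taken in electronic energy above the separated molecules at ωB97M-V/def2-TZVP//B3LYP-D3(BJ)/def2-SVP in the gas phase, came out 1.3 kcal/mol too large, which counts as a hit.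

I write the gap down plainly. The barrier in electronic energy above the separated molecules at ωB97M-V/def2-TZVP//B3LYP-D3(BJ)/def2-SVP in the gas phase of the phenyl member lies 1.2 kcal/mol above that of the hydrogen member.

Now I go to the transition states, one bond at a time. The group stands on C9. The bond to ask about is C9-C1, then S8-C6. The bond orders are of Wiberg's kind, in the IAO basis, at B3LYP-D3(BJ)/def2-SVP. I set the two members side by side: the two members are about the same in the mean share of their change in bond order that the two forming bonds have made, the share of its change in bond order that C9-C1 has made and the share of its change in bond order that S8-C6 has made, all at the transition state.

Next I look inside each member. C9-C1 and S8-C6 are about equally far along at the transition state of the hydrogen member. At the transition state of the phenyl member, S8-C6 and C9-C1 are about equally far along.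

How evenly do the two bonds change? The synchronicity at the transition state of the phenyl member, 0.99, is larger than that at the transition state of the hydrogen member, 0.87.

Where on the path do the two saddle points stand? The transition state is early in both members.

Where does the step end? The reaction energy in electronic energy between the separate, relaxed molecules of the two sides at ωB97M-V/def2-TZVP//B3LYP-D3(BJ)/def2-SVP in the gas phase for the hydrogen member, -86.1 kcal/mol, is lower than that for the phenyl member, -81.9 kcal/mol.

One last pair of barriers remains, and I put it beside the gap I wrote down. The barrier in electronic energy above the separated molecules at B3LYP-D3(BJ)/def2-SVP in the gas phase for the phenyl member, 11.5 kcal/mol, is higher than that for the hydrogen member, 9.5 kcal/mol.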